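Note to self: start from the groups on the reacting atoms in `C[N+:5](=[CH2:8])[CH-:3]/[C:10](C)=[C:4](/c1ccncc1)[CH3:2]>>C[N:5]([CH3:8])/[CH:3]=[C:10](/C)[C:4](c1ccncc1)=[CH2:2]`. On the left, N5 carries a methyl group and is double-bonded to C8, the methylene end. N5 has the formal plus charge and its neighbour C3 has the formal minus charge. C3 is bonded to C10, which carries a methyl group and is double-bonded to C4. C4 carries the pyridine ring and the methyl carbon C2, and H2 is one of the hydrogens on C2. C2 and C8 are the two ends of a chain of six atoms: C2, C4, C10, C3, N5, C8.

As drawn, from left to right, this step is a [1,6] shift of hydrogen from a methyl group, cis to the dipole on the far carbon of the vinyl group, to the methylene end of a vinyl azomethine ylide, giving an N-methyl-1-aminodiene.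

Two bonds to hydrogen are involved: H2-C8 forms and H2-C2 breaks. The rest of the chain rearranges in the drawing. C2-C4 rises to a double bond, C4-C10 drops to a single bond, C10-C3 rises to a double bond, and N5-C8 drops to a single bond. On the right there are no formal charges, C8 is a second methyl group on N5, and the pyridine ring is still on C4.

The saddle point and the minima on both sides were optimised at B3LYP-D3(BJ)/def2-SVP in gas phase. The other levels are single points on those structures. So, two open questions. How high is the barrier for carrying H2 from C2 to C8? And how much does that number differ from one level to the next?

Unless something else is named, barriers are counted from the reactant at its lowest located minimum and given in electronic energy, in the gas phase, at B3LYP-D3(BJ)/def2-SVP. For the geometry's own level, the calculation gives a barrier that comes to 3.6 kcal/mol in electronic energy above the reactant at its lowest located minimum at B3LYP-D3(BJ)/def2-SVP in the gas phase. The step as a whole comes with a reaction energy that comes to -22.4 kcal/mol in electronic energy between the reactant and the product, each at its lowest located minimum at B3LYP-D3(BJ)/def2-SVP in the gas phase.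

On to the single points. The first one yields a barrier that comes to 4.3 kcal/mol in electronic energy above the reactant at its lowest located minimum at M06-2X/6-31G(d)//B3LYP-D3(BJ)/def2-SVP in the gas phase. Its companion number for the whole step is a reaction energy that comes to -26.3 kcal/mol in electronic energy between the reactant and the product, each at its lowest located minimum at M06-2X/6-31G(d)//B3LYP-D3(BJ)/def2-SVP in the gas phase. Going from B3LYP-D3(BJ)/def2-SVP to M06-2X/6-31G(d)//B3LYP-D3(BJ)/def2-SVP, in electronic energy in the gas phase, moves the barrier, counted from the reactant at its lowest located minimum, by 0.7 kcal/mol: the two values count as about the same.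

The remaining two levels share one functional and differ in basis set. The pair opens with a computed value of a barrier that comes to 2.2 kcal/mol in electronic energy above the reactant at its lowest located minimum at PBE0-D3(BJ)/def2-SVP//B3LYP-D3(BJ)/def2-SVP in the gas phase, and for the whole step there is a reaction energy that comes to -22.1 kcal/mol in electronic energy between the reactant and the product, each at its lowest located minimum at PBE0-D3(BJ)/def2-SVP//B3LYP-D3(BJ)/def2-SVP in the gas phase. Going from B3LYP-D3(BJ)/def2-SVP to PBE0-D3(BJ)/def2-SVP//B3LYP-D3(BJ)/def2-SVP, in electronic energy in the gas phase, lowers the barrier, counted from the reactant at its lowest located minimum, by 1.4 kcal/mol.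

Last of the pair, the calculation arrives at a barrier that comes to 3.9 kcal/mol in electronic energy above the reactant at its lowest located minimum at PBE0-D3(BJ)/def2-TZVP//B3LYP-D3(BJ)/def2-SVP in the gas phase, and for the whole step at a reaction energy that comes to -21.0 kcal/mol in electronic energy between the reactant and the product, each at its lowest located minimum at PBE0-D3(BJ)/def2-TZVP//B3LYP-D3(BJ)/def2-SVP in the gas phase. Going from B3LYP-D3(BJ)/def2-SVP to PBE0-D3(BJ)/def2-TZVP//B3LYP-D3(BJ)/def2-SVP, in electronic energy in the gas phase, moves the barrier, counted from the reactant at its lowest located minimum, by 0.3 kcal/mol: the two values count as about the same.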